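In `C[CH:5](C)[S:3][S@@:7](c1ccncc1)=[O:1]>>C[C:5](C)=[S:3].c1cc([S:7][OH:1])ccn1`, the reactant is built on a chain of two sulfur atoms: S3 carries an isopropyl group through its central carbon C5, and S7 carries the oxygen O1 and a pyridine ring. As drawn, from left to right, this step is a syn elimination of a thiosulfinate over five centres, giving a thiocarbonyl compound and a sulfenic acid. The reacting atoms are H5, C5, S3, S7 and O1. C5 bears H5, S3 and two methyl groups, and H5 is the one hydrogen on that carbon. S7 is a stereocentre, drawn with a defined configuration, and it holds the six-membered ring through the ring carbon opposite the nitrogen. O1 is drawn doubly bonded to S7 and bears no hydrogen in the reactant. Two bonds break and one forms: H5-C5 and S3-S7 break, and H5-O1 forms. C5-S3 rises to a double bond. The sulfur-oxygen bond is drawn double in the reactant and single in the sulfenic acid. In `C[C:5](C)=[S:3]`, C5 bears the two methyl groups and S3 alone; in `[OH:1][S:7]c1ccncc1`, S7 bears the ring and O1, and O1 bears the former H5, a hydroxyl group on sulfur. The two barriers told here count from the reactant at its lowest located minimum; in this class one molecule passes through the saddle point; all at B3LYP-D3(BJ)/def2-SVP, geometries and harmonic frequencies too, as an ideal gas at 298.15 K and 1 atm. From electronic to Gibbs free energy a barrier adds three changes: zero-point energy, thermal enthalpy, and entropy times minus the temperature. A correction of -3.5 kcal/mol leads from this step's barrier of 16.6 kcal/mol in electronic energy to 13.1 kcal/mol in free energy. In the 96 steps counted for this class the median correction is -3.2 kcal/mol, four in five from -4.1 kcal/mol to -2.8 kcal/mol; this step's correction lies inside that range. For a further step of the class: its electronic barrier less 3.2 kcal/mol, margin 0.9 kcal/mol: enough in at least four of five counted steps. Here: 13.4 kcal/mol with the median correction, 13.1 kcal/mol by the calculation: 0.3 kcal/mol apart, inside the margin. Oxidised sulfur needs a larger basis than def2-SVP. This step's electronic barrier is better taken from ωB97M-V/def2-TZVP, which on the same geometries gives 29.3 kcal/mol.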